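The bonds to be made and broken in `C[C@@H:4]1[C:2](=O)[O:5][CH2:6][CH:3]=[C:8]1Cl>>C/[CH:4]=[C:8](/Cl)[CH:3]=[CH2:6].O=[C:2]=[O:5]` can be named from the labels. C4-C2 breaks and C6-O5 breaks. C4-C8 rises to a double bond, C3-C6 rises to a double bond and O5-C2 rises to a double bond, while C8-C3 drops to a single bond. Each of these four pairs of atoms is already bonded in the reactant, so no pair that starts unbonded ends up bonded.

The reactant `C[C@@H:4]1[C:2](=O)[O:5][CH2:6][CH:3]=[C:8]1Cl` is a six-membered lactone. Going round its ring from the carbonyl carbon C2, one meets the ring oxygen O5, the methylene carbon C6, the alkene carbon C3, the alkene carbon C8 with its chlorine, and C4 with its methyl group and one hydrogen, which is bonded back to C2. C4 is the one stereocentre of the ring. The carbonyl oxygen outside the ring stays on C2, the chlorine stays on C8 and the methyl group stays on C4, and no hydrogen changes its carbon. Drawn with curved arrows, the change is three electron pairs shifting round the six ring atoms, and the ring comes apart into two molecules.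

One fragment is `O=[C:2]=[O:5]`, carbon dioxide, built from C2, O5 and the carbonyl oxygen. The other is the open-chain diene `[CH2:6]=[CH:3]/[C:8](Cl)=[CH:4]\C`, whose four-carbon backbone runs from the methylene end C6 through C3 and C8 to C4. As drawn, the stereocentre at C4 is gone, and the C4-C8 double bond has the methyl group trans to the chlorine. The chlorine stands on an inner carbon of the diene.

Energies are electronic, at B3LYP-D3(BJ)/def2-SVP; the barrier is counted from the minimum at the reactant end of the path; each number in a solvent rests on single points at the gas-phase geometries and is set against the gas phase; 0.5 kcal/mol or less counts as about the same. The calculated path has a barrier of 44.1 kcal/mol in the gas phase. With the conductor-like model, acetonitrile lowers the barrier by 2.5 kcal/mol; toluene lowers it by 1.2 kcal/mol. With SMD, acetonitrile lowers the barrier by 1.7 kcal/mol; toluene lowers it by 0.7 kcal/mol. For acetonitrile SMD leaves the barrier 0.8 kcal/mol above the conductor-like model's, the larger of the two gaps between the models. The charges are IAO charges. The labelled atoms are the six ring atoms of the reactant as drawn, C2, O5, C6, C3, C8 and C4, and the bonds that change at them are C4-C2, C6-O5, C4-C8, C3-C6, O5-C2 and C8-C3. At the transition state the labelled atoms bear 0.27 e more charge, signs aside, than at the reactant end of the path. Take 100 steps computed alike whose labelled atoms bear over 0.10 e more charge, signs aside, at the transition state: acetonitrile in the conductor-like model lowers the barrier in 64 of them, leaves it about the same in 20 and raises it in 16; this step is among the 64 with the lower barrier; in SMD acetonitrile lowers this step's barrier.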